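Start with the drawing in front of you: `C=[C:6]1[O:4][C:1](=O)[C@:8]1(C)C(F)F>>C=[C:6]=[O:4].C[C:8](C(F)F)=[C:1]=O`. The step drawn here, read from left to right, is a [2+2] cycloreversion of a 4-alkylidene beta-lactone to two ketenes. What sits on the reacting atoms of `C=[C:6]1[O:4][C:1](=O)[C@:8]1(C)C(F)F`? You find a methylene group on C6, joined to it by a double bond, and a carbonyl oxygen on C1. C8 carries a methyl group and a difluoromethyl group, and it is the one stereocentre in the drawing. How are these atoms linked? The ring has four members: O4 stands between C6 and C1, and C8 is bonded to both C1 and C6. Which bonds change? C8-C6 breaks, and C1-O4 breaks. What do you get on the right? The ketene `C=[C:6]=[O:4]` contains C6 and O4, and there O4-C6 rises to a double bond, with C6 as the central carbon between the methylene carbon and O4. The ketene `C[C:8](=[C:1]=O)C(F)F` contains C8 and C1, and there C8-C1 rises to a double bond, with C1 as the central carbon. And what has become of the stereocentre? C8 is now the terminal carbon of that ketene, and it is a stereocentre no longer. One level serves throughout, B3LYP-D3(BJ)/def2-SVP, and the energies are electronic; a barrier is counted from the reactant at its lowest located minimum; a solvent model enters by single points alone, on the geometries optimised in the gas phase. The barrier of this step is 48.3 kcal/mol in the gas phase, 45.5 kcal/mol in a conductor-like polarizable continuum model of acetonitrile: the change of medium shifts the barrier by -2.8 kcal/mol. Looking at all 55 counted steps of this class, this change of medium moves the barrier by -4.7 kcal/mol in the median; -7.1 kcal/mol to -2.9 kcal/mol covers eight of ten steps; this step, itself counted, lies above that span. For a further step that belongs to this class, its barrier in the gas phase less 4.7 kcal/mol stands for the one in the conductor-like model of acetonitrile; the margin on that is 2.4 kcal/mol, the span's greatest distance from the median; the margin is on the shift alone, not on how true the continuum model is; the margin of this class is larger than half of its median shift (2.4 kcal/mol against 4.7 kcal/mol): in eight of ten counted steps the barrier shifts the same way, by -7.1 kcal/mol at one end and -2.9 kcal/mol at the other. Taking this step as the case, 48.3 kcal/mol less 4.7 kcal/mol is 43.6 kcal/mol, and the calculation in the conductor-like model of acetonitrile has 45.5 kcal/mol, a distance of 1.9 kcal/mol, inside the margin; the barrier in the gas phase, left as it is, lies 2.8 kcal/mol from the value computed in the conductor-like model of acetonitrile; the margin goes by the span's longer side, so a step past the end that lies nearer the median may still be inside it.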